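In `Cc1cccc([C:3]#[N+:9][S-:2])c1.C[CH:4]=[CH2:5]>>Cc1cccc([C:3]2=[N:9][S:2][CH2:5][C@H:4]2C)c1`, the new bonds to make are C3-C4 and S2-C5. As drawn, from left to right, this step is a 1,3-dipolar cycloaddition of a nitrile sulfide to an alkene. Nothing breaks outright here: C3-N9 drops from a triple to a double bond, and C4-C5 drops to a single bond.

Left side, first molecule: `Cc1cccc([C:3]#[N+:9][S-:2])c1`, a benzene ring with a methyl group and, meta to it, a chain of C3, N9 and S2, attached through C3. As drawn, N9 carries the formal positive charge and S2 the formal negative one. Second molecule: `[CH2:5]=[CH:4]C`, propene. C4 is its inner alkene carbon, with one hydrogen and the methyl group, and C5 is its terminal methylene end.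

Right side: one neutral molecule, `Cc1cccc([C:3]2=[N:9][S:2][CH2:5][C@H:4]2C)c1`, with its formal charges gone. Its new ring is five-membered, made of three carbons, one nitrogen and one sulfur. Note the orientation: the methyl-bearing alkene carbon C4 bonds to C3, and the methylene end C5 bonds to S2. C3 carries the benzene ring. C4 is a stereocentre with four different substituents (hydrogen, methyl, C3, C5), and the product is drawn as one configuration.

By reaction energy is meant the difference between the separate, relaxed molecules of the two sides; both levels are run on one set of geometries, from B3LYP-D3(BJ)/def2-SVP; electronic energies in the gas phase are used throughout. The reaction energy of this step is -45.6 kcal/mol at M06-2X/def2-TZVP, -51.3 kcal/mol at ωB97M-V/def2-TZVP: a shift of -5.7 kcal/mol. Over 792 counted steps of this class, the shift has its median at -6.0 kcal/mol; -6.6 kcal/mol to -5.3 kcal/mol holds eight of ten; among those counted, this step lies inside that span. As to a further step of the class, take 6.0 kcal/mol off the value at M06-2X/def2-TZVP, and the result estimates its reaction energy at ωB97M-V/def2-TZVP; the margin is 0.7 kcal/mol (how far the span above reaches from its median); what the margin covers is the shift's spread among the counted steps, not the error of either level. This step by the rule: -45.6 kcal/mol less 6.0 kcal/mol comes to -51.6 kcal/mol; the value computed at ωB97M-V/def2-TZVP is -51.3 kcal/mol; 0.3 kcal/mol apart, inside the margin.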